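`C[C@H:2]([CH2:9]C#N)[O:4][CH:3]=[O:7]`

The bonds of this step change within a ring of six reacting atoms at the saddle point: C2, O4, C3, O7, H9 and C9. The reaction as drawn is `C[C@H:2]([CH2:9]C#N)[O:4][CH:3]=[O:7]>>C/[CH:2]=[CH:9]/C#N.[O:4]=[CH:3][OH:7]`. The step drawn here, read from left to right, is an ester pyrolysis (syn elimination of an acid from a carboxylic or carbonic ester). The reactant `C[C@H:2]([CH2:9]C#N)[O:4][CH:3]=[O:7]` is a formate ester. Its alkyl oxygen O4 stands on C2, a stereocentre as drawn, which also bears a methyl group, one hydrogen and C9. C9 is a methylene carbon: it bears H9, a second hydrogen and the cyano group. C3 is the formyl carbon, with one hydrogen, a single bond to O4 and a double bond to O7. O7 is the carbonyl oxygen and bears nothing else. In the reactant, five bonds link H9 through C9, C2, O4 and C3 to O7. H9-O7 forms, and it is the one new bond between atoms that are unbonded in the reactant. Two bonds break: H9-C9 and C2-O4. C9-C2 rises to a double bond. O4-C3 rises to a double bond, and C3-O7 drops to a single bond. The methyl group, the cyano group and the second hydrogen on C9 change no bond. In the nitrile `C/[CH:2]=[CH:9]/C#N`, C2 bears the methyl group and one hydrogen, C9 bears the cyano group and one hydrogen, and the two groups stand trans across the double bond as drawn; C2 is a stereocentre no longer. In formic acid, `[O:4]=[CH:3][OH:7]`, C3 retains its hydrogen, O4 is now the carbonyl oxygen and O7 bears the former H9. Counted from the reactant at its lowest located minimum; in this class one molecule passes through the saddle point; all at B3LYP-D3(BJ)/def2-SVP in the gas phase, the geometries and harmonic frequencies too. Vibrations keep half a quantum each even at absolute zero: the zero-point energy; its change on the way to the saddle point goes into the barrier. In electronic energy 41.8 kcal/mol, with zero-point energy 37.3 kcal/mol: this reaction's correction comes to -4.5 kcal/mol. 208 reactions counted for the class: a median correction of -4.7 kcal/mol, four in five between -5.1 kcal/mol and -4.2 kcal/mol. Among these reactions a correction of -4.7 kcal/mol brought the electronic barrier to the one with zero-point energy, within a margin of 0.5 kcal/mol, in at least four cases in five. 41.8 kcal/mol less 4.7 kcal/mol leaves 37.1 kcal/mol; computed: 37.3 kcal/mol; the gap, 0.2 kcal/mol, lies inside the margin.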